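Which groups sit on or next to the reacting atoms in `C[N:7]=[N+:9]=[N-:5].CC/[CH:3]=[CH:6]/C=O>>CC[C@@H:3]1[N:5]=[N:9][N:7](C)[C@H:6]1C=O`? The azide is a chain of three nitrogens. N7 carries a methyl group and is joined to the central N9, which bears the formal plus charge. N5 ends the chain, bears the formal minus charge and carries no group at all. The other molecule is an aldehyde with the double bond C6-C3. C3 carries an ethyl group and one hydrogen. C6 carries the formyl group and one hydrogen, so the alkene stands directly next to the carbon-oxygen double bond.

Which atom joins which? The product settles this. N7, with its methyl group, is bonded to C6, the carbon with the formyl group. N5 is bonded to C3, the carbon with the ethyl group. So N7-C6 forms and N5-C3 forms: two new bonds, in the same step. N9 takes on no bond to carbon.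

What becomes of the old bonds? C6-C3 drops to a single bond, and N7-N9 drops to a single bond. N9-N5 is drawn as a double bond on both sides of the arrow. The formal charges of the azide are gone in the product, and the formyl and ethyl groups stand on neighbouring ring carbons.

What does the new skeleton look like? C3, N5, N9, N7 and C6 make up a ring of five atoms in the product: three nitrogens in a row and two carbons. At the saddle point the reacting atoms form a ring of five atoms, and the formyl group's carbon-oxygen double bond lies s-trans to the reacting double bond C6-C3.

How high is the barrier at this saddle point? Energies are electronic, at B3LYP-D3(BJ)/def2-SVP; the barrier is counted from the complex of the two partners; each number in a solvent rests on single points at the gas-phase geometries and is set against the gas phase; 0.5 kcal/mol or less counts as about the same. For this step the calculation gives a barrier of 19.9 kcal/mol in the gas phase. Acetonitrile raises the barrier by 0.4 kcal/mol in the conductor-like model and lowers it by 0.4 kcal/mol in SMD: both count as about the same as in the gas phase. Toluene raises the barrier by 0.3 kcal/mol in the conductor-like model and lowers it by 0.6 kcal/mol in SMD: the first counts as about the same as in the gas phase. In the conductor-like model the barrier comes out about the same in acetonitrile and in toluene: 0.1 kcal/mol apart.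

Charges are IAO charges. The labelled atoms are N5, N9 and N7 of the azide chain and C3 and C6 of the alkene; at them N7-C6 and N5-C3 form, and N7-N9 and C6-C3 drop to single bonds. At the transition state the labelled atoms bear 0.29 e less charge, signs aside, than at the reactant end of the path. Of every 100 steps computed alike whose labelled atoms bear over 0.10 e less charge, signs aside, at the transition state, acetonitrile in the conductor-like model lowers the barrier in 31, leaves it about the same in 36 and raises it in 33: this step is one of the 36 with about the same barrier; in SMD acetonitrile leaves this step's barrier about the same.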